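What has to happen to the bonds when the two molecules in `C[CH:7]=[CH2:5].C=[C:8](C)[NH:3]N>>C=[C:8](C)[CH2:5][CH:7](C)[NH:3]N` react?

The bonds to make and break are these: C8-C5 forms, N3-C7 forms, N3-C8 breaks, and C7-C5 drops to a single bond. What changes in this step is this: a carbon-carbon bond forms, a carbon-nitrogen bond forms, a carbon-nitrogen bond breaks and a carbon-carbon double bond becomes a single bond; the class of this step holds steps that start from two molecules, taken from a public data set and computed anew, that share one pattern of such changes with it. The class takes in which changing bonds share an atom and leaves out all else in a structure; in size the members go up to 10 non-hydrogen atoms.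

One molecule is propene, `C[CH:7]=[CH2:5]`. Its double bond joins C7 and C5. C5 is the methylene end, bearing two hydrogens, and C7 bears one hydrogen and the methyl group. The other molecule, `C=[C:8](C)[NH:3]N`, has a hydrazine unit on an alkene carbon. That carbon is C8, and it bears a methyl group, a methylene group joined to it by a double bond, and N3. N3 carries one hydrogen and the terminal amino nitrogen. At the saddle point the reacting atoms C8, C5, C7 and N3 form a ring of four atoms. In the product, `C=[C:8](C)[CH2:5][CH:7](C)[NH:3]N`, the new bonds are C8-C5 and N3-C7: C5 is a methylene link between C8 and C7, C8 now bears C5 where it bore N3, and C7 bears N3 along with its methyl group and its hydrogen.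

The two barriers told here count from the separated molecules; in this class two molecules meet at the saddle point; all at B3LYP-D3(BJ)/def2-SVP in the gas phase, the geometries and harmonic frequencies too. The zero-point energy is the vibrational energy left at absolute zero; the saddle point's share less the starting point's is added to the electronic barrier. This step's barrier: 57.4 kcal/mol in electronic energy, 58.2 kcal/mol with zero-point energy; the correction is +0.8 kcal/mol. In the 210 steps counted for this class the median correction is +1.1 kcal/mol, four in five from +0.3 kcal/mol to +1.9 kcal/mol; this step's correction lies inside that range. For a further step of the class: its electronic barrier plus 1.1 kcal/mol, margin 0.8 kcal/mol: enough in at least four of five counted steps. For this step the sum is 58.5 kcal/mol, the computed barrier 58.2 kcal/mol: a gap of 0.3 kcal/mol, inside the margin.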